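In `CC(=O)[C@@H](C)[c:4]1[n:8][s:6][c:1](=O)[o:3]1>>CC(=O)[C@@H](C)[C:4]#[N+:8][S-:6].O=[C:1]=[O:3]`, the bonds that have to break are C4-O3 and S6-C1. As drawn, from left to right, this step is a loss of carbon dioxide from a 1,3,4-oxathiazol-2-one to a nitrile sulfide. The left side is one molecule, a five-membered ring with a single side chain. In the ring, C4 is bonded to N8, N8 to S6, S6 to C1, C1 to O3, and O3 back to C4. C1 also carries a carbonyl oxygen outside the ring. C4 carries the side chain: a carbon bearing one hydrogen, a methyl group and an acetyl group, drawn as a defined stereocentre. The ring as drawn has no formal charges. The right side has two molecules. One is carbon dioxide, made up of C1, O3 and the carbonyl oxygen, and C1-O3 rises to a double bond. The other is an open chain that ends in S6: the side chain stands on C4, C4 is triple-bonded to N8, and N8 is bonded to S6. N8 carries a formal positive charge and S6 a formal negative charge. The product side has no bond between two atoms that were unbonded in the ring. Reaction energies are differences between the separate, relaxed molecules of the two sides; one set of geometries, optimised at B3LYP-D3(BJ)/def2-SVP, serves both levels; all energies are electronic energies in the gas phase. The reaction energy of this step is 11.1 kcal/mol at B3LYP/def2-SVP, 16.2 kcal/mol at B3LYP-D3(BJ)/def2-SVP: the reaction energy shifts by +5.1 kcal/mol. Among the 261 steps counted for this class, the shift has a median of +4.8 kcal/mol, eight of ten from +4.5 kcal/mol to +5.3 kcal/mol; this step, one of those counted, lies inside that span. As to a further step of the class, the reaction energy at B3LYP-D3(BJ)/def2-SVP is estimated as the one at B3LYP/def2-SVP plus 4.8 kcal/mol; the margin is 0.5 kcal/mol (how far the span above reaches from its median); the margin is on the shift between the two levels alone, not on how accurate either level is. Worked on this step, 11.1 kcal/mol plus 4.8 kcal/mol makes 15.9 kcal/mol; the value computed at B3LYP-D3(BJ)/def2-SVP is 16.2 kcal/mol; 0.3 kcal/mol apart, inside the margin.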